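All the forecaster saw were the structures, the bonds that change, the level and the medium, and it saw no number from the calculation. The step as drawn is `CC(=O)c1ccc([C:6]2=[C:2](C#N)[C@@H:8]3O[C@H:4]2[CH:9]=[CH:5]3)cc1>>CC(=O)c1ccc(-[c:6]2[c:2](C#N)[cH:8]o[cH:4]2)cc1.[CH:5]#[CH:9]`. The step drawn here, read from left to right, is a retro-Diels-Alder loss of an alkyne from a 7-oxanorbornadiene to a furan.

A synthetic chemist reads a drawing like this for what leaves and what stays. On the left, C4 and C8 are the two bridgehead carbons, tied to each other through the oxygen. C6 and C2 share one double bond; C6 carries the ring with the acetyl group and C2 carries the cyano group. C5 and C9 share the other double bond, and that pair is what leaves. C8-C5 and C4-C9 are the two bonds that break. On the right stand the furan, which holds C2, C4, C6, C8 and the oxygen, and acetylene, made from C5 and C9.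

The forecaster pictured both breaking bonds stretched well beyond a normal single bond at the transition state. The forecaster reasoned that the cyano group next to C8 might leave C8-C5 slightly longer than C4-C9. The forecaster reasoned that the reverse addition of an alkyne to the furan would release energy and have an early transition state; it concluded that the transition state in this direction should be late. Making acetylene should cost energy, and the forecaster thought the new furan ring would partly repay that cost. The forecaster assumed that the acetyl-bearing ring and the cyano group would pull the barrier down somewhat by conjugating with the furan. The forecaster judged the height of the barrier from that balance of cost and gain.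

Now the calculation, beginning with the bonds that break. The optimised reactant has a C8-C5 distance of 1.55 Å at the reactant end of the path. The transition state has a C8-C5 distance of 2.14 Å at the transition state. The forecast of 2.23 Å for C8-C5 came out 0.09 Å too long, which counts as a hit. For the other bond, the optimised reactant has a C4-C9 distance of 1.55 Å at the reactant end of the path, and the transition state has a C4-C9 distance of 2.18 Å at the transition state. The forecast of 2.20 Å for C4-C9 came out 0.02 Å too long, which counts as a hit.

The path has a single stage, and along the path C4-C9 and C8-C5 change together. The bond orders are of Wiberg's kind, in the IAO basis and the charges are IAO charges, at B3LYP-D3(BJ)/def2-SVP. How far has the breaking gone at the top of the path? The two bonds in question show C8-C5 with a bond order of 0.39 at the transition state and C4-C9 with a bond order of 0.37. Around the ring that stays, the same point has C8-C2 with a bond order of 1.25, C6-C4 with a bond order of 1.28 and C2-C6 with a bond order of 1.38. The leaving pair is held by C9-C5 with a bond order of 2.50. On those two leaving carbons, the reactant end has C9 with a charge of -0.16 e at the reactant end of the path and C5 with a charge of -0.15 e. The transition state puts C9 with a charge of -0.21 e at the transition state and C5 with a charge of -0.21 e. C8-C5 stands at 60% of its change in bond order, and C4-C9 stands at 62% of its change in bond order. The two breaking bonds have made 61% of their change in bond order on average. The blind forecast that the transition state would be late holds: the transition state is late.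

That leaves the energy, the number a chemist planning this step wants. Barriers are counted from the reactant at its lowest located minimum; unless something else is named they are given in electronic energy, in the gas phase, at PBE0-D3(BJ)/def2-SVP//B3LYP-D3(BJ)/def2-SVP. Between the two sides, the calculation gives a reaction energy of 28.5 kcal/mol in electronic energy between the separate, relaxed molecules of the two sides at PBE0-D3(BJ)/def2-SVP//B3LYP-D3(BJ)/def2-SVP in the gas phase. For the step itself it gives a barrier of 45.4 kcal/mol in electronic energy above the reactant at its lowest located minimum at PBE0-D3(BJ)/def2-SVP//B3LYP-D3(BJ)/def2-SVP in the gas phase. The blind forecast of 38.0 kcal/mol for the barrier in electronic energy above the reactant at its lowest located minimum at PBE0-D3(BJ)/def2-SVP//B3LYP-D3(BJ)/def2-SVP in the gas phase came out 7.4 kcal/mol too low. With the geometries unchanged, a better level, ωB97M-V/def2-TZVP, gives this step a reaction energy of +19.2 kcal/mol.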